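Which bonds have to be made and broken when these two molecules react: `C[c:9]1[n:7][n:8][cH:1][n:3][n:2]1.N#CC[CH:10]=[CH2:4]>>C[C@@:9]12[N:7]=[N:8][C@@H:1]([N:3]=[N:2]1)[C@H:10](CC#N)[CH2:4]2`?

As drawn, from left to right, this step is a Diels-Alder reaction of an azine with an alkene.

Two bonds have to be made. C9-C4 forms between the ring carbon C9 and the terminal alkene carbon C4, and C1-C10 forms between the ring carbon C1 and the inner alkene carbon C10. No bond is broken outright; everything else that happens is a change of bond order.

Take the azine next. It is a six-membered ring of four nitrogens and two carbons. Read round the ring, C9 is joined to N7, N7 to N8, N8 to C1, C1 to N3, N3 to N2, and N2 back to C9. The two carbons stand opposite each other, and each has two nitrogens as ring neighbours. C9 carries a methyl group and C1 carries a hydrogen.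

The alkene is a short open chain. C4 is a methylene end with two hydrogens, and C10 carries one hydrogen and a cyanomethyl group, which is a methylene joined to the cyano group. The cyano group is bonded to neither reacting carbon.

C4-C10 drops to a single bond. In the azine ring, C9-N2, C9-N7, N3-C1 and N8-C1 each drop to a single bond, while N2-N3 and N7-N8 each rise to a double bond.

The product is a bicyclic cage. C9 and C1 are its bridgeheads, linked by three two-atom bridges: N7-N8, N2-N3 and C4-C10. C9 now bears its methyl group, two nitrogens and C4, and C1 bears its hydrogen, two nitrogens and C10.

In this class two molecules meet at the saddle point; level, geometries and harmonic frequencies: B3LYP-D3(BJ)/def2-SVP, gas phase; both barriers count from the separated molecules.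

Zero-point energy is what a molecule's vibrations keep at absolute zero; a barrier takes in its change from starting point to saddle point.

In electronic energy 11.0 kcal/mol, with zero-point energy 12.9 kcal/mol: this reaction's correction comes to +1.9 kcal/mol.

In the 223 reactions counted for this class the median correction is +1.8 kcal/mol, four in five from +1.5 kcal/mol to +2.1 kcal/mol.

What to try on a further reaction of the class: add 1.8 kcal/mol, allow a margin of 0.3 kcal/mol; at least four cases in five stayed inside that.

This reaction's own sum, 12.8 kcal/mol, misses the computed 12.9 kcal/mol by 0.1 kcal/mol: inside the margin.

How often such an estimate holds was counted on some computed cases of the class; for further cases it may hold less often.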